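For `FC=[C:5]=[O:3].O=[C:9]=[CH:2]Br>>O=[C:9]1[O:3]/[C:5](=C/F)[C@@H:2]1Br`, which bonds change between the labelled atoms, and what barrier does the step carry?

As drawn, from left to right, this step is a [2+2] cycloaddition of two ketenes to a 4-alkylidene beta-lactone (the diketene type).

C2-C5 and C9-O3 are the two bonds to be made. C2-C9 drops to a single bond, and C5-O3 drops to a single bond. Both survive as single bonds, so the step as drawn breaks no bond.

One molecule, `FC=[C:5]=[O:3]`, is fluoroketene. Its chain of atoms runs from a carbon bearing fluorine and one hydrogen, through a double bond to C5, and on through a second double bond to O3. C5 is the central carbon of this ketene and bears no hydrogen and no halogen of its own; the fluorine stands on its neighbour, outside the four reacting atoms. O3 is a terminal oxygen.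

The other molecule, `O=[C:9]=[CH:2]Br`, is bromoketene. C2 is its terminal carbon and bears bromine and one hydrogen. C9 is its central carbon, double-bonded to C2 on one side and to an unlabelled oxygen on the other.

Each ketene thus brings one of its two adjacent double bonds into the reaction: the carbon-oxygen bond in fluoroketene and the carbon-carbon bond in bromoketene. The other double bond of each molecule stays double.

The product holds a new four-membered ring of C2, C5, O3 and C9. C9 bears the carbonyl oxygen outside the ring, C5 bears the exocyclic double bond to the fluorine-bearing carbon, and C2 bears bromine and hydrogen. C2 is drawn as a stereocentre with one configuration, and the exocyclic double bond is drawn with one geometry.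

Both barriers are electronic energies in the gas phase, counted from the separated molecules, on geometries from B3LYP-D3(BJ)/def2-SVP. The barrier of this step: 12.2 kcal/mol at M06-2X/def2-TZVP; 12.3 kcal/mol at ωB97M-V/def2-TZVP; the move, +0.1 kcal/mol. Its class, 266 steps computed alike, has a median of -0.9 kcal/mol for that change, with eight of ten from -1.8 kcal/mol to -0.3 kcal/mol: this step lies over the upper end of that span. Add the class's median to a barrier at M06-2X/def2-TZVP: in eight of ten or more of these steps the sum lay within 0.9 kcal/mol of the barrier at ωB97M-V/def2-TZVP; on a next step of the class allow for as much. This step's own sum, 11.3 kcal/mol, misses its barrier at ωB97M-V/def2-TZVP by 1.0 kcal/mol: more than the allowance.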